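Start with what sits on the reacting atoms in `N#CC[CH2:6][C:4](=O)[CH:9]=[N+:5]=[N-:3]`. C9 carries one hydrogen and the diazo group, made of N5 and N3, with a formal positive charge on N5 and a formal negative charge on N3. C4 is the ketone carbon: it holds its oxygen and stands between C9 and C6. C6 is a plain methylene carbon with two hydrogens. Its other neighbour is a second methylene, and that carbon bears the cyano group. The whole molecule is an open chain with no ring anywhere.

Now lay the two ends side by side: `N#CC[CH2:6][C:4](=O)[CH:9]=[N+:5]=[N-:3]>>N#CC[CH2:6][CH:9]=[C:4]=O.[N:5]#[N:3]`. One molecule goes in and two come out. C9-N5 breaks, and the diazo nitrogens leave as `[N:5]#[N:3]`, a triple bond joining N5 and N3. In the same step C6-C4 breaks and C6-C9 forms, which moves the methylene carbon C6 from the ketone carbon over to its neighbour. C4-C9 rises to a double bond.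

The carbon product is the ketene `N#CC[CH2:6][CH:9]=[C:4]=O`. Along the chain, the order of the three labelled carbons was C6, C4, C9 in the starting material and is C6, C9, C4 in the product. C4 now stands at the end of the chain, with the oxygen still on it and C9 as its one carbon neighbour. C9 keeps its hydrogen and holds C6 where the diazo group used to be. C6 keeps both of its hydrogens and brings the rest of the chain along with it. The second methylene and the cyano group are drawn unchanged, so the cyano group stays on that methylene, which in the ketene stands next to C6.

A card of this reaction's class is counted over 56 reactions that we have computed ourselves, each with a path that joins its two ends; each is, as drawn, a Wolff rearrangement; all of them start from a diazoketone in which a primary carbon shifts (Wolff). The level is ωB97M-V/def2-TZVP//B3LYP-D3(BJ)/def2-SVP in the gas phase, the energies are electronic, and a barrier counts from the minimum at the reactant end of the path. Eight of ten barriers of the card lie between 33.0 kcal/mol and 36.1 kcal/mol; the median is 34.0 kcal/mol. The card's test on itself: each member is left out in turn and given the median of the others; the mean absolute error is 1.0 kcal/mol, and 88% of the estimates lie within two kcal/mol. For this reaction the estimate, the median of the other members, is 34.0 kcal/mol. Computed for this reaction itself, the barrier is 33.9 kcal/mol. Among the card's barriers this one lies inside the span that holds eight of ten. At 0.1 kcal/mol too high, the estimate's miss is smaller than the card's mean error of 1.0 kcal/mol. At the saddle point, C6-C9: between 2.20 Å and 2.24 Å in eight of ten of the card's reactions, 2.22 Å by the card's estimate, 2.21 Å in the calculation; C6-C4: between 1.59 Å and 1.64 Å in eight of ten of the card's reactions, 1.60 Å by the card's estimate, 1.61 Å in the calculation; C9-N5: between 2.11 Å and 2.23 Å in eight of ten of the card's reactions, 2.19 Å by the card's estimate, 2.24 Å in the calculation. Judged by how far the bond changes have come, the transition state is central.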